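Read the drawing first: `C[N:1]([CH:5]=[O:2])[Si:7](C)(C)C>>C/[N:1]=[CH:5]/[O:2][Si:7](C)(C)C`. A trimethylsilyl group sits on N1, and N1 also bears a methyl group and the carbonyl carbon C5. O2 is the carbonyl oxygen, and in the hydrogen member C5 carries just a hydrogen. The silicon, Si7, moves from nitrogen to oxygen across that amide unit. The Si7-O2 bond forms and the Si7-N1 bond breaks. N1-C5 rises to a double bond and C5-O2 drops to a single bond. The cyclopropyl member, `C[N:1]([C:5](=[O:2])C1CC1)[Si:7](C)(C)C`, has a cyclopropyl ring on C5 in place of that hydrogen. That is the one change. It sits on C5, next to both N1 and O2, the two atoms that trade the silicon, and neither bond to silicon touches C5 itself.

From these structures the forecaster reasoned that the cyclopropyl ring should conjugate with the carbonyl and stabilize the reactant amide. The forecaster argued that the electronic demand at C5 would change little along the path, so the ring would give the transition state no special help. The forecaster judged that the ring would also disturb the flat geometry that the migrating silicon needs. Both effects were expected to be weak, and the hydrogen member was expected to have the lower barrier by a gap that the forecaster guessed in advance.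

The level is ωB97M-V/def2-TZVP//B3LYP-D3(BJ)/def2-SVP in the gas phase and the energies are given in electronic energy, unless something else is named; a barrier is counted from the reactant at its lowest located minimum. The blind forecast that the hydrogen member would have the lower barrier does not hold: the barrier in electronic energy above the reactant at its lowest located minimum at ωB97M-V/def2-TZVP//B3LYP-D3(BJ)/def2-SVP in the gas phase for the cyclopropyl member, 15.4 kcal/mol, is lower than that for the hydrogen member, 18.8 kcal/mol. As for the size of the gap, the blind forecast of 1.5 kcal/mol for the gap by which the hydrogen member would lie below the other, both barriers taken in electronic energy above the reactant at its lowest located minimum at ωB97M-V/def2-TZVP//B3LYP-D3(BJ)/def2-SVP in the gas phase, came out 4.9 kcal/mol too large. Set side by side, the barrier in electronic energy above the reactant at its lowest located minimum at ωB97M-V/def2-TZVP//B3LYP-D3(BJ)/def2-SVP in the gas phase of the cyclopropyl member lies 3.4 kcal/mol below that of the hydrogen member.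

Now to the transition state of each member. By bond order is meant the Wiberg bond order in the IAO basis, by charge the IAO charge, at B3LYP-D3(BJ)/def2-SVP. The atoms to ask about are the silicon and its two partners, since the new group stands next to both of them. The two members are about the same in the Si7-O2 distance, the Si7-N1 distance, the charge on Si7 and the charge on N1, all at the transition state. Along the path, the transition state is central in both members. The next place to look is the oxygen that receives the silicon. The charge on O2 at the transition state of the hydrogen member, -0.52 e, is more positive than that at the transition state of the cyclopropyl member, -0.55 e.

Then comes the end of the step. In each product the silicon sits on O2 and N1 is double-bonded to C5, as drawn in `C/N=C/O[Si](C)(C)C` and `C/N=C(/O[Si](C)(C)C)C1CC1`. For these two ends of the path, the reaction energy in electronic energy between the separate, relaxed molecules of the two sides at ωB97M-V/def2-TZVP//B3LYP-D3(BJ)/def2-SVP in the gas phase for the hydrogen member, 1.6 kcal/mol, is lower than that for the cyclopropyl member, 3.4 kcal/mol.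

One more pair of barriers comes from the method that built the geometries. The barrier in electronic energy above the reactant at its lowest located minimum at B3LYP-D3(BJ)/def2-SVP in the gas phase for the cyclopropyl member, 17.2 kcal/mol, is lower than that for the hydrogen member, 21.4 kcal/mol.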